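Bonds to track in `Fc1ccc([C:4]2([C:8](=[O:2])[N-:7][Cl:6])CC2)cc1>>Fc1ccc([C:4]2([N:7]=[C:8]=[O:2])CC2)cc1.[Cl-:6]`: C4-N7 has to form, C4-C8 has to break and N7-Cl6 has to break. That makes one bond formed and two broken. As drawn, from left to right, this step is a Hofmann rearrangement of an N-haloamide anion to an isocyanate and a halide ion.

The reactant, `[O:2]=[C:8]([N-:7][Cl:6])[C:4]1(c2ccc(F)cc2)CC1`, is an anion with a three-membered carbon ring. C4 is the ring carbon that bears two substituents: a benzene ring with fluorine opposite the point of attachment, and the carbonyl carbon C8. C8 is double-bonded to O2 and single-bonded to N7. N7 carries the formal negative charge and holds Cl6. The two ring bonds at C4 and its bond to the benzene ring stand unchanged on both sides of the arrow as drawn. So the atom attached to C4 changes from C8 to N7, and Cl6 comes off as chloride.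

On the right, `[O:2]=[C:8]=[N:7][C:4]1(c2ccc(F)cc2)CC1` has N7 between C4 and C8, with C8 still double-bonded to O2, and `[Cl-:6]` is the free chloride ion. C8-N7 rises to a double bond. The formal negative charge sits on N7 on the left and on Cl6 on the right. The drawing gives the two ends and leaves the way between them open.

Conventions for everything below: here the level is B3LYP-D3(BJ)/ma-def2-SVP (with p functions on hydrogen) in a conductor-like polarizable continuum model of water, energies are told in electronic energy and a barrier is measured from the minimum at the reactant end of the path, save where something else is named; the geometries were optimised in that medium too. And bond orders are Wiberg bond orders in the IAO basis.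

Now along the path. Keep an eye on C4, N7 and Cl6 here: at 26% of the stretch of the path in which the bonds change, the electronic energy at B3LYP-D3(BJ)/ma-def2-SVP (with p functions on hydrogen) in a conductor-like polarizable continuum model of water is 11.8 kcal/mol above the minimum at the reactant end of the path, with C4-N7 at 2.13 Å (bond order 0.17), C4-C8 at 1.62 Å (0.71), N7-Cl6 at 2.31 Å (0.49).

Where does the transition state lie? The transition state comes at 33% of the stretch of the path in which the bonds change. How high is the climb to it? The calculation gives a 12.8 kcal/mol barrier above the minimum at the reactant end of the path, in electronic energy at B3LYP-D3(BJ)/ma-def2-SVP (with p functions on hydrogen) in a conductor-like polarizable continuum model of water. Beside it goes a 20.4 kcal/mol barrier above the minimum at the reactant end of the path, in electronic energy at ωB97M-V/def2-TZVP//B3LYP-D3(BJ)/ma-def2-SVP (with p functions on hydrogen) in a conductor-like polarizable continuum model of water.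

How far have the three drawn bonds moved at that saddle point? The three forming and breaking bonds have made 41% of their change in bond order at the transition state, on average: by that measure (under 40% early, over 60% late) it is central; where it lies on the way, in per cent of the stretch, is another measure.

Do the bonds change together or one after the other? Along the path N7-Cl6 changes before C4-N7, and along the path N7-Cl6 changes before C4-C8. At what point of the stretch is each bond half changed? N7-Cl6 is half changed at 27% of the stretch of the path in which the bonds change; C4-C8 is half changed at 44% of that stretch; C4-N7 is half changed at 50% of that stretch. The path has a single stage.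

Now read C4-N7, C4-C8 and N7-Cl6 again: at 97% of the stretch of the path in which the bonds change, the electronic energy at B3LYP-D3(BJ)/ma-def2-SVP (with p functions on hydrogen) in a conductor-like polarizable continuum model of water is 29.2 kcal/mol below the minimum at the reactant end of the path, with C4-N7 at 1.49 Å (bond order 0.87), C4-C8 at 2.15 Å (0.05), N7-Cl6 at 3.08 Å (0.01).

At 97% of that stretch the path is not yet at its end: the energy there lies 16.0 kcal/mol above the minimum at the product end of the path. The step comes to a -45.2 kcal/mol reaction energy between the minima at the two ends of the path, in electronic energy at B3LYP-D3(BJ)/ma-def2-SVP (with p functions on hydrogen) in a conductor-like polarizable continuum model of water. With the geometries unchanged, a better level, ωB97M-V/def2-TZVP, gives this step a reaction energy of -37.9 kcal/mol.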